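What could the forecaster see? It had the structures, the bonds that change and the question put to it. It had no number from the calculation. So the first thing to establish is what the structures themselves say. The step as drawn is `[cH:2]1[cH:9][cH:7][n:5][n:8][cH:1]1.COB(OC)/[CH:11]=[CH:4]/C>>COB(OC)[C@H:11]1[C@H:1]2[CH:2]=[CH:9][C@H:7]([N:5]=[N:8]2)[C@@H:4]1C`.

The step drawn here, read from left to right, is a Diels-Alder reaction of an azine with an alkene.

Partner A is `[cH:2]1[cH:9][cH:7][n:5][n:8][cH:1]1`, which bears C1, C2, N5, C7, N8 and C9, and partner B is `C/[CH:4]=[CH:11]/B(OC)OC`, which bears C4 and C11.

Partner A is a six-membered ring with N5 and N8 side by side. C1 stands next to N8 and C7 next to N5, and these two carbons sit opposite each other in the ring. In partner B, C11 bears the boron atom with its two methoxy groups, and C4 bears a methyl group. Two bonds form: C7-C4 and C1-C11. In the drawn product N5 and N8 are joined by a double bond, as are C2 and C9, while C4-C11 has dropped from a double to a single bond.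

From these structures alone the forecaster reasoned that the ring would have to give up its aromatic stabilisation at the saddle point. It thought the two nitrogens would make the ring a poor diene that would want an electron-rich alkene. The forecaster judged that the boron group and the methyl would activate the alkene only modestly. It reasoned that the loss of translational and rotational freedom from the complex would add to the free energy of the climb. The forecaster concluded that all of these costs would stand in the barrier.

On the two new bonds the forecaster reasoned that electron density would flow from the alkene into the ring. It argued that the methyl on C4 would stabilise partial positive charge at that carbon. It thought the boron-bearing C11 would be better suited to bond first. The forecaster expected C1-C11 to be the shorter bond at the saddle point and C7-C4 the longer. The forecaster pictured both lengths as well short of van der Waals contact yet far from final single bonds. It expected the ring to be only partly distorted, and it judged that the saddle point would sit in the middle of the path.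

What has to be settled before any of this can be tested? The first question is whether there is one barrier to talk about or several. The path has a single stage.

How high is that barrier? Barriers are counted from the complex of the two partners; unless something else is named they are given in free energy (harmonic, 1 atm), in the gas phase, at ωB97M-V/def2-TZVP//B3LYP-D3(BJ)/def2-SVP. What is the climb made of? The electronic distortion energy of partner B at B3LYP-D3(BJ)/def2-SVP in the gas phase, 15.0 kcal/mol, is smaller than that of partner A, 29.7 kcal/mol. Set against these costs stands an electronic interaction energy of -23.9 kcal/mol between the two distorted partners at the transition state at B3LYP-D3(BJ)/def2-SVP in the gas phase.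

What remains is the free energy above the complex. Keeping the structures of the saddle point and of the minima on both sides as B3LYP-D3(BJ)/def2-SVP gave them, the barrier in free energy (harmonic, 1 atm) above the complex of the two partners in the gas phase is 33.5 kcal/mol at B3LYP-D3(BJ)/def2-SVP, 32.6 kcal/mol at M06-2X/6-311+G(d,p), 29.4 kcal/mol at PBE0-D3(BJ)/def2-TZVP, 35.0 kcal/mol at ωB97X-D/def2-SVP and 33.7 kcal/mol at ωB97M-V/def2-TZVP. The blind forecast of 32.0 kcal/mol for the barrier in free energy (harmonic, 1 atm) above the complex of the two partners at ωB97M-V/def2-TZVP//B3LYP-D3(BJ)/def2-SVP in the gas phase came out 1.7 kcal/mol too low, which counts as a hit. The path closes with a 3.4 kcal/mol reaction energy in free energy (harmonic, 1 atm) between the minima at the two ends of the path at ωB97M-V/def2-TZVP//B3LYP-D3(BJ)/def2-SVP in the gas phase.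

Next come the two new bonds, and for each one the thing to know is its length at the saddle point. The optimised structure has C7-C4 measuring 2.05 Å at the transition state. The forecast of 2.32 Å for C7-C4 came out 0.27 Å too long. The other forming bond comes out with C1-C11 measuring 2.14 Å. The forecast of 2.20 Å for C1-C11 came out 0.06 Å too long, which counts as a hit. Set side by side, C7-C4 at the transition state, 2.05 Å, is shorter than C1-C11, 2.14 Å. The forecast that C1-C11 would be the shorter of the two bonds did not hold. Their finished lengths are C7-C4 measuring 1.57 Å at the product end of the path and C1-C11 measuring 1.58 Å.

Lengths alone leave a question open: how far has the bonding itself come? Charges are IAO charges and bond orders are Wiberg bond orders in the IAO basis, at B3LYP-D3(BJ)/def2-SVP. The saddle point carries a bond order of 0.47 for C7-C4 at the transition state and a bond order of 0.41 for C1-C11. And what has become of the bonds drawn in the two partners? The computed structure has a bond order of 1.68 for N5-N8 and a bond order of 1.64 for C2-C9. In partner B there stands a bond order of 1.36 for C4-C11. Put as a share of the whole change, C7-C4 stands at 50% of its change in bond order, and C1-C11 stands at 45% of its change in bond order. On average the two forming bonds stand at 48% of their change in bond order. The blind forecast that the transition state would be central holds: the saddle point is central.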